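Put yourself in the forecaster's seat. It could see the structures, the bonds that change, the level of theory and the medium; it could see no number from the calculation, no energy, no distance and no bond order. Here is what it had in front of it: `CC[B:7](CC)[CH2:8]/[CH:1]=[CH:3]/Br>>CC[B:7](CC)[C@@H:3](Br)[CH:1]=[CH2:8]`. As drawn, from left to right, this step is a 1,3-borotropic shift of an allylboron compound.

Read the left side with me. Boron, B7, carries two ethyl groups and is joined to the methylene carbon C8. C8 is joined to C1, and C1 is double-bonded to C3, which carries the bromine. What has to happen? B7-C3 forms and B7-C8 breaks. C1-C3 drops to a single bond and C8-C1 rises to a double bond, so the right side has boron and bromine on the same carbon, C3, and a terminal alkene at the other end.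

Now, how would you reason from that? The forecaster pictured boron bridging C8 and C3 during the shift. It thought the empty p orbital of boron would interact with the pi system, while the old bond to C8 would loosen. It expected both partial bonds to boron to be stretched beyond a normal single bond. And what would the bromine do? The forecaster reasoned that bromine on C3 would withdraw electron density from the very carbon that must receive boron. It concluded that attack of the pi system on boron would be less favourable, and that the barrier should be raised above that of the unsubstituted case. It also expected the transition state to be late, displaced toward the product side.

Time to open the calculation. What follows is free energy (low modes after Grimme, 1 atm) at ωB97X-D/def2-TZVP on geometries from B3LYP-D3(BJ)/def2-SVP in the gas phase wherever nothing else is named, with each barrier counted from the minimum at the reactant end of the path. How high is the climb? The calculation gives a barrier of 16.1 kcal/mol in free energy (low modes after Grimme, 1 atm) above the minimum at the reactant end of the path at ωB97X-D/def2-TZVP//B3LYP-D3(BJ)/def2-SVP in the gas phase. The blind forecast of 17.0 kcal/mol for the barrier in free energy (low modes after Grimme, 1 atm) above the minimum at the reactant end of the path at ωB97X-D/def2-TZVP//B3LYP-D3(BJ)/def2-SVP in the gas phase was 0.9 kcal/mol too high, which counts as a hit. Next comes a reaction energy in free energy (low modes after Grimme, 1 atm) between the minima at the two ends of the path at ωB97X-D/def2-TZVP//B3LYP-D3(BJ)/def2-SVP in the gas phase that comes to 1.0 kcal/mol.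

On to the geometry, one bond at a time. What happens to the bond that is breaking? You begin with a B7-C8 distance of 1.59 Å at the reactant end of the path, and the structure then has a B7-C8 distance of 1.88 Å at the transition state. The forecast of 2.28 Å for B7-C8 was 0.40 Å too long. Now take the bond that is forming. The optimised structures have a B7-C3 distance of 1.59 Å at the product end of the path and a B7-C3 distance of 1.76 Å at the transition state. The forecast of 2.18 Å for B7-C3 was 0.42 Å too long. Set the two side by side: B7-C8 at the transition state, 1.88 Å, is longer than B7-C3, 1.76 Å.

One convention for what comes next: bond orders are Wiberg bond orders in the IAO basis and charges are IAO charges, at B3LYP-D3(BJ)/def2-SVP. How far have the bonds come? The two bonds to boron show a B7-C3 bond order of 0.64 at the transition state and a B7-C8 bond order of 0.54. The carbon chain shows a C8-C1 bond order of 1.33 and a C1-C3 bond order of 1.20. B7-C3 has made 65% of its change in bond order, and B7-C8 has made 45% of its change in bond order. At the transition state, B7-C8 is less advanced than B7-C3.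

Do the charges move as well? Boron carries 0.34 e on B7 at the reactant end of the path and 0.17 e on B7 at the transition state. The carbon that boron leaves, C8, carries -0.37 e on C8 at the reactant end of the path and -0.30 e on C8 at the transition state. Along the path the bonds change in one stage.

Where does that leave the saddle point on the path? The two forming and breaking bonds have made 55% of their change in bond order on average at the transition state. The blind forecast that the transition state would be late does not hold: the saddle point is central.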